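Which bonds have to be made and broken between the labelled atoms in `[CH:6]#[N+:9][S-:7].C[C:3]1=[CH:5]CCCC1=O>>C[C@@:3]12C(=O)CCC[C@@H:5]1[S:7][N:9]=[CH:6]2`?

As drawn, from left to right, this step is a 1,3-dipolar cycloaddition of a nitrile sulfide to an alkene.

Two bonds form, C6-C3 and S7-C5, and they join the two molecules. No bond is broken as drawn: C3-C5 drops to a single bond, and C6-N9, a triple bond in the reactant, is drawn as a double bond in the product. The nitrile sulfide is a chain of three heavy atoms: C6 carries one hydrogen, N9 carries the formal plus charge, and S7, at the other end of the chain, carries the formal minus charge. The alkene is a six-membered ring ketone with its ring double bond between C3 and C5. C3 carries a methyl group and is bonded to the carbonyl carbon, while C5 carries one hydrogen and is bonded to a ring methylene group. The product has a new five-membered ring of C3, C5, S7, N9 and C6, fused to the six-membered ring along C3-C5, and it carries no formal charges. C3 now has four carbon neighbours, and the product is drawn with C3 and C5 as stereocentres.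

Barriers are heights above the separated molecules; every structure stays as optimised in the gas phase; a solvent model changes the energy alone; every barrier here is an electronic energy at B3LYP-D3(BJ)/def2-SVP.

In the gas phase this step's barrier is 2.1 kcal/mol; in a conductor-like polarizable continuum model of toluene it is 3.9 kcal/mol: the change of medium shifts the barrier by +1.8 kcal/mol.

Looking at all 570 counted steps of this class, the median shift of the barrier is +1.4 kcal/mol; eight of ten lie between +0.9 kcal/mol and +2.3 kcal/mol; this step belongs to those counted and lies within that span.

When a further step of the class is taken up, the barrier in the gas phase plus 1.4 kcal/mol serves as the estimate of the one in the conductor-like model of toluene; the margin that goes with the estimate is 0.9 kcal/mol, the span's greatest distance from the median; the margin takes up the spread of the shift: how near a continuum model comes to a real solvent is another matter; the margin of this class is larger than half of its median shift (0.9 kcal/mol against 1.4 kcal/mol): in eight of ten counted steps the barrier shifts the same way, by +0.9 kcal/mol at one end and +2.3 kcal/mol at the other.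

On the present step 2.1 kcal/mol plus 1.4 kcal/mol comes out at 3.5 kcal/mol, and the calculation in the conductor-like model of toluene has 3.9 kcal/mol; the gap, 0.4 kcal/mol, lies inside the margin; with nothing added the gap would be 1.8 kcal/mol.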